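Which bonds have to be made and broken in `FC(F)(F)c1ccc(/[CH:9]=[CH:2]\[CH2:3][N:5]=[N+:1]=[N-:6])cc1>>FC(F)(F)c1ccc([C@@H:9]([N:6]=[N+:1]=[N-:5])[CH:2]=[CH2:3])cc1`? You have to make N6-C9 and break N5-C3. As drawn, from left to right, this step is a [3,3]-sigmatropic shift of an allylic azide (Winstein rearrangement).

What is the reactant, then? Look at the left side: a chain of three carbons, C9, C2 and C3, with a benzene ring at C9 and an azide group at C3. The ring carries a trifluoromethyl group para to C9. C9 and C2 share a double bond, drawn Z, so the ring and C3 stand on the same side of it. Each of these two alkene carbons bears one hydrogen, and C3 is a methylene carbon. Where does the azide sit? N5 is bound to C3, N1 is the central nitrogen with the formal positive charge, and N6 is the terminal nitrogen with the formal negative charge. The two atoms that must meet, N6 and C9, are linked through N1, N5, C3 and C2.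

What is new in the product? N6-C9 is the new bond, C3-C2 rises to a double bond, and C2-C9 drops to a single bond. C9 now bears its hydrogen, the ring, N6 and C2, and it is a stereocentre, drawn as one enantiomer. C3 has become a methylene end, and N5 is now the terminal nitrogen with the formal negative charge.

Both barriers are electronic energies in the gas phase, counted from the reactant at its lowest located minimum, on geometries from B3LYP-D3(BJ)/def2-SVP. 26.7 kcal/mol at B3LYP-D3(BJ)/def2-SVP, 24.2 kcal/mol at B3LYP-D3(BJ)/def2-TZVP: this step's barrier moves by -2.5 kcal/mol between the two. Among the 71 steps of its class computed alike the median move is -2.2 kcal/mol; between -2.6 kcal/mol and -1.6 kcal/mol lie eight of ten: this step lies inside that span. The barrier at B3LYP-D3(BJ)/def2-TZVP of a next step computed alike is estimated by its barrier at B3LYP-D3(BJ)/def2-SVP with the class's median added, give or take 0.6 kcal/mol: in the class itself that held for eight of ten or more of the steps. With nothing added this step's barriers at B3LYP-D3(BJ)/def2-SVP and at B3LYP-D3(BJ)/def2-TZVP lie 2.5 kcal/mol apart; the sum with the median, 24.5 kcal/mol, is 0.3 kcal/mol off, within the allowance. This step is itself among the 71 steps counted.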